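Notes to self on one azide plus alkene step. Start with the structures as drawn. The azide is `N#CC[N:6]=[N+:1]=[N-:2]`: N6 carries a methylene group that in turn bears a cyano group, N1 is the central nitrogen with the formal positive charge, and N2 is the terminal nitrogen with the formal negative charge. The alkene is `COB(OC)[CH:9]=[CH2:4]`: C9 carries the boron atom, which holds two methoxy groups, and C4 is the unsubstituted methylene end. The product is `COB(OC)[C@H:9]1[N:2]=[N:1][N:6](CC#N)[CH2:4]1`, a ring of five atoms as drawn, with the boron group still on C9 and the cyanomethyl group still on N6.

Which bonds have to change? Two bonds form: N6-C4 is a new bond, and N2-C9 is a new bond. C4-C9 drops to a single bond, and N6-N1 drops to a single bond as well. The substituted nitrogen joins the methylene end of the alkene, and the terminal nitrogen joins the carbon next to boron. At the saddle point the reacting atoms form a ring of five atoms.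

The saddle point and the minima on both sides were optimised once; each of the other levels is a single point on those geometries. Convention for everything below: the level is B3LYP-D3(BJ)/def2-SVP in the gas phase and the energies are given in electronic energy, unless something else is named; a barrier is counted from the separated molecules.

What I want to remember is how the number for this one saddle point depends on the level named with it. What does leaving out the dispersion correction do to the barrier? What does each of the two other basis sets do?

Shifts before absolute values, taken in the order of the level names. With the basis set kept, going from B3LYP-D3(BJ)/def2-SVP to B3LYP/def2-SVP//B3LYP-D3(BJ)/def2-SVP, in electronic energy in the gas phase, raises the barrier, counted from the separated molecules, by 6.8 kcal/mol. Next a change of basis set alone: going from B3LYP-D3(BJ)/def2-SVP to B3LYP-D3(BJ)/6-31G(d)//B3LYP-D3(BJ)/def2-SVP, in electronic energy in the gas phase, lowers the barrier, counted from the separated molecules, by 1.1 kcal/mol. For the remaining basis set, going from B3LYP-D3(BJ)/def2-SVP to B3LYP-D3(BJ)/def2-TZVP//B3LYP-D3(BJ)/def2-SVP, in electronic energy in the gas phase, raises the barrier, counted from the separated molecules, by 3.9 kcal/mol.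

Now the barriers themselves, in the same order. The geometry's own level yields a barrier of 7.8 kcal/mol in electronic energy above the separated molecules at B3LYP-D3(BJ)/def2-SVP in the gas phase. The single point that comes next has a barrier of 14.6 kcal/mol in electronic energy above the separated molecules at B3LYP/def2-SVP//B3LYP-D3(BJ)/def2-SVP in the gas phase. Then comes a barrier of 6.7 kcal/mol in electronic energy above the separated molecules at B3LYP-D3(BJ)/6-31G(d)//B3LYP-D3(BJ)/def2-SVP in the gas phase. The list of barriers closes with a barrier of 11.7 kcal/mol in electronic energy above the separated molecules at B3LYP-D3(BJ)/def2-TZVP//B3LYP-D3(BJ)/def2-SVP in the gas phase.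

Reaction energies get their own paragraph, same order again. For the geometry's own level the calculation finds a -32.0 kcal/mol reaction energy in electronic energy between the separate, relaxed molecules of the two sides at B3LYP-D3(BJ)/def2-SVP in the gas phase. After it stands a -25.8 kcal/mol reaction energy in electronic energy between the separate, relaxed molecules of the two sides at B3LYP/def2-SVP//B3LYP-D3(BJ)/def2-SVP in the gas phase. The third entry is a -33.5 kcal/mol reaction energy in electronic energy between the separate, relaxed molecules of the two sides at B3LYP-D3(BJ)/6-31G(d)//B3LYP-D3(BJ)/def2-SVP in the gas phase. The fourth entry is a -24.8 kcal/mol reaction energy in electronic energy between the separate, relaxed molecules of the two sides at B3LYP-D3(BJ)/def2-TZVP//B3LYP-D3(BJ)/def2-SVP in the gas phase.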